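In `COC[C@@]1(C)C[C@H:5]2[CH:3]=[CH:7][C@@H:1]1[C:4](=O)[O:9]2>>O=[C:4]=[O:9].COC[C@@]1(C)C[CH:5]=[CH:3][CH:7]=[CH:1]1`, C1 carries one hydrogen, the carbonyl carbon C4 and the ring carbon that bears a methyl and a methoxymethyl group, while C5 carries one hydrogen, the oxygen O9 and a ring methylene; C1 is also bonded to C7 and C5 to C3, the two ends of the C7-C3 double bond. The step drawn here, read from left to right, is a retro-Diels-Alder loss of carbon dioxide from the bicyclic adduct of a 2-pyrone and an alkene. The reactant is a six-membered carbon ring spanned by a two-atom bridge, made of a carbonyl carbon and an oxygen. The right side holds two molecules: carbon dioxide and a six-membered carbon ring with two double bonds. Two bonds break, C1-C4 and C5-O9, and no atoms that were apart become bonded. C4 and O9 stay bonded and depart as carbon dioxide, in which O9-C4 rises to a double bond. In the remaining ring, C1-C7 rises to a double bond, C3-C5 rises to a double bond, and C7-C3 drops to a single bond. C1 and C5 are drawn as stereocentres on the left and as doubly bonded ring carbons on the right, where the carbon with the methyl and methoxymethyl groups is the one stereocentre. Each reaction energy is taken between the separate, relaxed molecules of the two sides; the energies are electronic, in the gas phase; both levels are run on one set of geometries, from B3LYP-D3(BJ)/def2-SVP. From B3LYP-D3(BJ)/def2-SVP to ωB97M-V/def2-TZVP this step's reaction energy goes from -2.9 kcal/mol to -1.3 kcal/mol, a shift of +1.6 kcal/mol. Over 384 counted steps of this class, the median shift is +1.5 kcal/mol and eight of ten fall between +0.7 kcal/mol and +2.7 kcal/mol; this step, one of those counted, lies inside that span. For a further step of this class, add 1.5 kcal/mol to the value at B3LYP-D3(BJ)/def2-SVP, and the result estimates its reaction energy at ωB97M-V/def2-TZVP; the margin is 1.2 kcal/mol (how far the span above reaches from its median); it is the shift's spread that the margin measures: how near either level comes to the true value is another matter. For this step the rule yields -2.9 kcal/mol plus 1.5 kcal/mol, that is -1.4 kcal/mol, where ωB97M-V/def2-TZVP gives -1.3 kcal/mol, 0.1 kcal/mol away, inside the margin.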